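Two groups sit at the reacting atoms of this molecule: an epoxide ring and, joined directly to it, a chain of two conjugated triple bonds, as drawn in `C#C[C:4]#[C:8][C@H:5]1C[O:9]1>>C#C[C:4]1=[C:8]=[CH:5]C[O:9]1`. A class here gathers steps in which the same bonds change; in this step a carbon-oxygen bond forms, a carbon-oxygen bond breaks, a carbon-carbon single bond becomes a double bond and a carbon-carbon triple bond becomes a double bond; its fellow members are steps that start from one molecule, from two public data sets, recomputed here. Membership goes by the changing bonds and by which of them share an atom, not by what else the molecule bears; the largest member has 8 non-hydrogen atoms. In the reactant, the three-membered ring holds O9, C5 and an unlabelled methylene carbon. C5 is a stereocentre that bears one hydrogen, and it links the ring to C8 of the chain. C8 carries only its triple bond to C4 and its single bond to C5. C4 bears the terminal ethynyl group. Along the chain, O9 stands three bonds from C4, by way of C5 and C8. In the step, C5-O9 breaks, which opens the epoxide, and C4-O9 forms. C4-C8 drops to a double bond, and C8-C5 rises to a double bond. At the saddle point, the reacting atoms C4, C8, C5 and O9 form a ring of four atoms. The product is a five-membered ring of O9, C4, C8, C5 and the methylene carbon, with a cyclic allene unit across C4, C8 and C5: C4 now bears O9 and the ethynyl group, C8 bears only its two double bonds, and C5 bears one hydrogen and the methylene carbon. Gas phase, electronic energies, barriers from the minimum at the reactant end of the path; the geometries come from B3LYP-D3(BJ)/def2-SVP. This step's barrier reads 68.9 kcal/mol at B3LYP/def2-SVP and 67.3 kcal/mol at B3LYP-D3(BJ)/def2-SVP, a move by -1.6 kcal/mol. In its class, 34 steps computed alike, the same change comes to -0.8 kcal/mol in the median and to between -1.4 kcal/mol and -0.5 kcal/mol in eight of ten: this step lies under the lower end of that span. What carries over to a next step computed alike is the barrier at B3LYP/def2-SVP plus the class's median, with an allowance of 0.6 kcal/mol, as an estimate of the barrier at B3LYP-D3(BJ)/def2-SVP: of the steps counted, eight of ten or more bear that out. Left as it stands, this step's 68.9 kcal/mol at B3LYP/def2-SVP lies 1.6 kcal/mol from its barrier at B3LYP-D3(BJ)/def2-SVP; the sum with the median, 68.1 kcal/mol, is 0.8 kcal/mol off, outside the allowance. This step belongs to the 34 steps counted.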